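`C[C:5](C)=[O+:1][O-:2].CC(=O)OCCC[SH:6]`

Two methyl groups sit on C5, the carbon of the carbonyl oxide, and a chain of three methylene groups sits on S6, the sulfur of the thiol, with an acetate ester at the far end of that chain. The step as drawn is `C[C:5](C)=[O+:1][O-:2].CC(=O)OCCC[SH:6]>>CC(=O)OCCC[S:6][C:5](C)(C)[O:1][OH:2]`.

The step drawn here, read from left to right, is an addition of the S-H bond of a single thiol molecule across a carbonyl oxide, computed in the gas phase.

What is each molecule on the left? The carbonyl oxide `C[C:5](C)=[O+:1][O-:2]` is built on a chain of three atoms, C5, O1 and O2. C5 is double-bonded to O1, O1 carries a formal positive charge, and the end atom O2 carries a formal negative charge. The thiol `CC(=O)OCCC[SH:6]` has H6 on S6.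

What stands on the right? One molecule, `CC(=O)OCCCSC(C)(C)OO`, with a hydroperoxide group at its end and a formal charge on none of its atoms.

Which bonds are new, and which are gone? Two bonds form: C5-S6, which joins the two molecules, and O2-H6, which gives the end oxygen its hydrogen. One bond breaks: S6-H6. C5-O1 drops to a single bond, and C5 is a carbon with four single bonds on the right. S6, a thiol sulfur on the left, is a sulfide sulfur on the right, bridging the methylene chain and C5.

A single level serves throughout, B3LYP-D3(BJ)/def2-SVP in the gas phase, for geometries and harmonic frequencies too; for both reaction energies the reactant side's energy is taken off the product side's: a difference between the separate, relaxed molecules of the two sides; the class is one in which two molecules become one; each species counts as an ideal gas at 1 atm, 298.15 K; what is called the entropy term is minus the temperature times the change of entropy: plus where entropy is lost, minus where it is gained.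

This step has an electronic reaction energy of -46.8 kcal/mol; in free energy it stands at -27.9 kcal/mol: a correction of +18.9 kcal/mol.

By itself the entropy term is +14.6 kcal/mol: of two molecules' translation and rotation only one molecule's is left in the product; zero-point energy and thermal enthalpy make up the other +4.3 kcal/mol of the correction.

Over 30,148 computed steps of every class in which two molecules become one (up to 28 non-hydrogen atoms), the corrections have +18.1 kcal/mol as their median, and four in five of them lie from +16.0 kcal/mol to +19.8 kcal/mol; so the rule by the count of molecules reads, for a step of no known class: its electronic reaction energy plus 18.1 kcal/mol, with 2.1 kcal/mol as the margin. That margin comes from the classes counted, most of them cycloadditions, and does not hold for every class: many steps that join two molecules add only about 15 kcal/mol.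

+17.8 kcal/mol is the median correction of 92 counted steps of this one class; four in five of them lie from +17.0 kcal/mol to +19.1 kcal/mol; this step's own correction lies inside that range.

To estimate the reaction energy in free energy of a further step of this class, add 17.8 kcal/mol to its electronic reaction energy and allow a margin of 1.3 kcal/mol (how far that range reaches from its median: at least four in five of the counted steps stay within that margin); such a margin covers the correction alone and says nothing of how accurate either reaction energy is.

On this step the rule by the count of molecules gives -28.7 kcal/mol against -27.9 kcal/mol computed: 0.8 kcal/mol apart, inside the count's margin of 2.1 kcal/mol.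

The class's rule, worked likewise: -46.8 kcal/mol plus 17.8 kcal/mol gives -29.0 kcal/mol, and that lies 1.1 kcal/mol from the computed -27.9 kcal/mol, inside the class's margin of 1.3 kcal/mol; of the two the rule by the count of molecules lands nearer.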